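`O=[S@:1]1[O:4][CH2:7][CH:3]=[CH:5][C@H:2]1c1ccccc1Cl`

Let us start with what we can read off the board. We have a six-membered ring of S1, O4, C7, C3, C5 and C2. S1 carries a second oxygen outside the ring, C2 carries an ortho-chlorophenyl group, C7 is a methylene, and C3 and C5 share the ring's double bond. We write the step as `O=[S@:1]1[O:4][CH2:7][CH:3]=[CH:5][C@H:2]1c1ccccc1Cl>>O=[S:1]=[O:4].Clc1ccccc1/[CH:2]=[CH:5]\[CH:3]=[CH2:7]`. As drawn, from left to right, this step is a retro-hetero-Diels-Alder loss of sulfur dioxide from a sultine to a diene. Two bonds break, C2-S1 and C7-O4. C2-C5 rises to a double bond and C3-C7 rises to a double bond. C5-C3 drops to a single bond, and O4-S1 gains double-bond character. S1 leaves with both of its oxygens as sulfur dioxide, and the aryl group stays on C2 in the open-chain diene.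

What should the climb cost, judged from the structures alone? The forecaster reasoned that six electrons would move in a cyclic array. It argued that no radical or zwitterionic intermediate would be needed. The forecaster judged the carbon-oxygen and carbon-sulfur single bonds of the ring to be weak. It thought the ring already pre-organized for the loss of sulfur dioxide. The forecaster expected the extrusion to be easy. On the two sides of the step, the forecaster reasoned that two new pi bonds and a strong sulfur-oxygen double bond would be set against two weak single bonds. It expected the products to lie above the cyclic reactant in electronic energy.

Now we agree on how to count. Barriers are counted from the reactant at its lowest located minimum; unless something else is named they are given in electronic energy, in the gas phase, at ωB97M-V/def2-TZVP//B3LYP-D3(BJ)/def2-SVP. For this saddle point the calculation finds a barrier of 31.2 kcal/mol in electronic energy above the reactant at its lowest located minimum at ωB97M-V/def2-TZVP//B3LYP-D3(BJ)/def2-SVP in the gas phase. The blind forecast of 22.0 kcal/mol for the barrier in electronic energy above the reactant at its lowest located minimum at ωB97M-V/def2-TZVP//B3LYP-D3(BJ)/def2-SVP in the gas phase was 9.2 kcal/mol too low.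

Where does the count begin? A second starting point gives a barrier of 31.2 kcal/mol in electronic energy above the minimum at the reactant end of the path at ωB97M-V/def2-TZVP//B3LYP-D3(BJ)/def2-SVP in the gas phase.

Now we keep the geometries and change only the level. With the saddle point and the minima on both sides kept as optimised at B3LYP-D3(BJ)/def2-SVP, the barrier in electronic energy above the reactant at its lowest located minimum in the gas phase comes to 21.9 kcal/mol at B3LYP-D3(BJ)/def2-SVP, 24.0 kcal/mol at B3LYP/6-31G(d), 32.5 kcal/mol at ωB97X-D/def2-SVP, 30.2 kcal/mol at ωB97X-D/def2-TZVP and 31.2 kcal/mol at ωB97M-V/def2-TZVP. We can also take the shifts against the geometry's own level one at a time. Going from B3LYP-D3(BJ)/def2-SVP to B3LYP/6-31G(d)//B3LYP-D3(BJ)/def2-SVP, in electronic energy in the gas phase, raises the barrier, counted from the reactant at its lowest located minimum, by 2.1 kcal/mol. Next, going from B3LYP-D3(BJ)/def2-SVP to ωB97X-D/def2-SVP//B3LYP-D3(BJ)/def2-SVP, in electronic energy in the gas phase, raises the barrier, counted from the reactant at its lowest located minimum, by 10.6 kcal/mol. For the third comparison, going from B3LYP-D3(BJ)/def2-SVP to ωB97X-D/def2-TZVP//B3LYP-D3(BJ)/def2-SVP, in electronic energy in the gas phase, raises the barrier, counted from the reactant at its lowest located minimum, by 8.3 kcal/mol.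

Last come the continuum media. Going from the gas phase to a conductor-like polarizable continuum model of acetonitrile at B3LYP-D3(BJ)/def2-SVP, in electronic energy, moves the barrier, counted from the reactant at its lowest located minimum, by 0.1 kcal/mol, which counts as about the same. With the other model of that solvent, going from the gas phase to the SMD (solvation model based on density) continuum model of acetonitrile at B3LYP-D3(BJ)/def2-SVP, in electronic energy, moves the barrier, counted from the reactant at its lowest located minimum, by 0.1 kcal/mol, which counts as about the same. Turning to the second solvent, going from the gas phase to a conductor-like polarizable continuum model of toluene at B3LYP-D3(BJ)/def2-SVP, in electronic energy, moves the barrier, counted from the reactant at its lowest located minimum, by 0.0 kcal/mol, which counts as about the same. For its other model, going from the gas phase to the SMD (solvation model based on density) continuum model of toluene at B3LYP-D3(BJ)/def2-SVP, in electronic energy, moves the barrier, counted from the reactant at its lowest located minimum, by 0.2 kcal/mol, which counts as about the same.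

Where does the step lead? The path ends with a reaction energy of 6.8 kcal/mol in electronic energy between the minima at the two ends of the path at ωB97M-V/def2-TZVP//B3LYP-D3(BJ)/def2-SVP in the gas phase. The calculation also has a reaction energy of 8.8 kcal/mol in electronic energy between the minima at the two ends of the path at B3LYP-D3(BJ)/def2-SVP in the gas phase. We note a reaction energy of 8.5 kcal/mol in electronic energy between the separate, relaxed molecules of the two sides at ωB97M-V/def2-TZVP//B3LYP-D3(BJ)/def2-SVP in the gas phase. The blind forecast of 8.0 kcal/mol for the reaction energy in electronic energy between the separate, relaxed molecules of the two sides at ωB97M-V/def2-TZVP//B3LYP-D3(BJ)/def2-SVP in the gas phase was 0.5 kcal/mol too low, which counts as a hit.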